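Student: For `CC(N)[C:1](C[CH:7]=[O:4])([OH:9])[CH2:5]O>>CC(N)[C:1](C[CH:7]([OH:4])[CH2:5]O)=[O:9]`, how far does the barrier depend on the kind of calculation, and what do I allow for on a next step of this sort?

Tutor: Two bonds have to be made, C7-C5 and O4-H9, and two have to be broken, C5-C1 and O9-H9. In this step a carbon-carbon bond forms, a hydrogen-oxygen bond forms, a carbon-carbon bond breaks, a hydrogen-oxygen bond breaks, a carbon-oxygen single bond becomes a double bond and a carbon-oxygen double bond becomes a single bond; the steps of its class, steps that start from one molecule, taken from two public data sets and computed anew, all share this pattern of bonds between the same elements. The sorting looks at the changing bonds and at which of them share an atom, at nothing beyond in the molecule; the members hold up to 10 non-hydrogen atoms.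

Now the reactant, which holds no ring. C1 is a tertiary alcohol carbon with four neighbours: O9, which carries H9; C5; a methylene group that leads on to C7; and a carbon bearing a methyl group and an amino group. C5 is the carbon of a hydroxymethyl group. C7 is the carbon of an aldehyde: it is double-bonded to O4, carries one hydrogen and is tied to that same methylene group.

In this step the hydroxymethyl group moves from C1 to C7, and H9 moves from O9 to O4. C1-O9 rises to a double bond, and C7-O4 drops to a single bond. The product is a ketone at C1, with O9 as its oxygen, and C7 now bears a hydroxyl group made of O4 and the former H9, one hydrogen, the methylene group and the hydroxymethyl group. At the saddle point the reacting atoms C1, C5, C7, O4, H9 and O9 form a ring of six atoms.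

Counted from the minimum at the reactant end of the path: electronic energies, gas phase, geometries from B3LYP-D3(BJ)/def2-SVP throughout. Between M06-2X/def2-TZVP and ωB97M-V/def2-TZVP this step's barrier moves by +0.3 kcal/mol: from 66.3 kcal/mol to 66.6 kcal/mol. The 178 steps of its class computed alike show +0.4 kcal/mol in the median for that change, eight of ten between -0.5 kcal/mol and +2.2 kcal/mol: this step lies inside that span. A small median move, +0.4 kcal/mol: the allowance is what to mind; what carries over to a next step computed alike is the barrier at M06-2X/def2-TZVP plus the class's median, with an allowance of 1.8 kcal/mol, as an estimate of the barrier at ωB97M-V/def2-TZVP: eight of ten or more of the counted steps lay inside. If nothing is added, this step's barrier at M06-2X/def2-TZVP is 0.3 kcal/mol off the one at ωB97M-V/def2-TZVP; adding the median gives 66.7 kcal/mol and leaves 0.1 kcal/mol: within the allowance. This step is one of the 178 steps counted.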